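`CCC[C:4]1=[CH:8][O:5][C:6]1(C)C>>CCC[C:4]([CH:8]=[O:5])=[C:6](C)C`

`C[C:6]1(C)[O:5][CH:8]=[C:4]1C(=O)C(F)(F)F>>C[C:6](C)=[C:4](C(=O)C(F)(F)F)[CH:8]=[O:5]`

One class holds both reactions shown: taken from left to right as drawn, either one is a four-electron ring opening of a 2H-oxete.

One group is swapped between the two reactants: the propyl member has a propyl group on C4, and the trifluoroacetyl member has a trifluoroacetyl group there, bound through its carbonyl carbon. Left-hand side of each reaction: a four-membered ring of three carbons and one oxygen. Going round it, C4 is double-bonded to C8, C8 is singly bonded to O5, O5 to C6, and C6 back to C4; C6 carries two methyl groups, C8 a hydrogen. Right-hand side of each reaction: an open chain with no ring, and C8 is now an aldehyde carbon. The bond changes are alike in both members. O5-C6 is lost. O5-C8 rises to a double bond, C4-C6 rises to a double bond, and C8-C4 drops to a single bond. Note for later: on both sides the varied group sits directly on C4, an atom whose bonds change, and C6 and C8 are its neighbours. In the trifluoroacetyl member, the trifluoromethyl group lies further off, on the carbonyl carbon.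

For both members the reaction energy is taken between the reactant and the product, each at its lowest located minimum, right-hand side less left-hand side; in the solvent model no structure is relaxed again: reactants and products stand as optimised in the gas phase; a difference of 1.0 kcal/mol or less is too close to call; above that, the lower reaction energy is the more negative or less positive one; what is compared throughout is the electronic reaction energy at B3LYP-D3(BJ)/def2-SVP.

The reaction energies in the gas phase are -22.7 kcal/mol (the propyl member) and -13.3 kcal/mol (the trifluoroacetyl member): the propyl member is lower in reaction energy by 9.4 kcal/mol.

In a conductor-like polarizable continuum model of acetonitrile the propyl member shows a reaction energy of -23.5 kcal/mol, the trifluoroacetyl member one of -13.4 kcal/mol; the propyl member's reaction energy is the lower of the two, by 10.1 kcal/mol.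

Run the trifluoroacetyl member's reaction forwards and the propyl member's backwards, on paper: the energy of that exchange is the trifluoroacetyl member's reaction energy less the propyl member's.

On going from the gas phase to the conductor-like model of acetonitrile the reaction energy of the propyl member shifts by -0.8 kcal/mol, the one of the trifluoroacetyl member by -0.1 kcal/mol; the difference reads +9.4 kcal/mol in the gas phase and +10.1 kcal/mol in the conductor-like model of acetonitrile and so changes by 0.7 kcal/mol.

In this class, where 368 pairs of 264 reactions are counted, 0.6 kcal/mol is the median size of a difference's change, 1.0 kcal/mol that of a reaction energy's shift; in eight pairs out of ten the change is 1.1 kcal/mol or less; for the 303 pairs that can be ranked in the gas phase, the ranking in the conductor-like model of acetonitrile is the same in 289, reversed in none and too close to call in 14; that count includes this pair.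

If a further pair from the class is to be judged, estimate the difference in the conductor-like model of acetonitrile by the one in the gas phase; eight times out of ten the two lie within 1.1 kcal/mol; the ranking is kept in 289 of 303 ranked pairs; the 0.6 kcal/mol of a difference compares with 1.0 kcal/mol for a reaction energy on its own: larger, though not double; whether the continuum model is right in itself, these counts do not say.

The rule, applied to this pair, misses by 0.7 kcal/mol, within the 1.1 kcal/mol allowed; and the propyl member keeps the lower reaction energy from the gas phase to the conductor-like model of acetonitrile.

How often such an estimate holds was counted on some computed cases of the class; for further cases it may hold less often.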